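The drawn reaction, `Fc1ccc([C:8]#[N+:2][O-:9])cc1.CCO[C:6]#[CH:4]>>CCO[c:6]1[o:9][n:2][c:8](-c2ccc(F)cc2)[cH:4]1`, places an aryl group on one reacting carbon and an ethoxy group on another. The step drawn here, read from left to right, is a 1,3-dipolar cycloaddition of a nitrile oxide to an alkyne. In the nitrile oxide, C8 carries a phenyl ring with fluorine at the para position and is joined by a triple bond to N2. N2 bears the formal positive charge and is bonded to O9, which bears the formal negative charge. C8 and O9 are the two ends of this chain of three atoms. The alkyne has its triple bond between C4 and C6. C6 carries the ethoxy group through the ether oxygen, and C4 carries a single hydrogen at the terminal position. Each end of the chain meets one end of the triple bond. C8-C4 forms between the aryl-bearing carbon and the hydrogen-bearing carbon, and O9-C6 forms between the negatively charged oxygen and the ethoxy-bearing carbon. C8-N2 and C4-C6, each a triple bond in its reactant, stand as ring bonds in the product. The new five-membered ring of the product holds O9 and N2 as neighbours. C6 now bears the ethoxy group and O9, C8 bears the aryl group and N2, and C4 bears its hydrogen between C6 and C8. The formal charges on N2 and O9 are gone. Barriers from the separated molecules, in electronic energy, in the gas phase, on geometries optimised at B3LYP-D3(BJ)/def2-SVP. +2.7 kcal/mol: by so much this step's barrier moves from B3LYP-D3(BJ)/def2-SVP, 7.5 kcal/mol, to B3LYP-D3(BJ)/def2-TZVP, 10.2 kcal/mol. Among the 138 steps of its class computed alike the median move is +2.8 kcal/mol; between +2.1 kcal/mol and +3.7 kcal/mol lie eight of ten: this step lies inside that span. What carries over to a next step computed alike is the barrier at B3LYP-D3(BJ)/def2-SVP plus the class's median, with an allowance of 0.9 kcal/mol, as an estimate of the barrier at B3LYP-D3(BJ)/def2-TZVP: in the class itself that held for eight of ten or more of the steps. On this step itself the barrier at B3LYP-D3(BJ)/def2-SVP lies 2.7 kcal/mol from the one at B3LYP-D3(BJ)/def2-TZVP; the median added brings it to 10.3 kcal/mol, 0.1 kcal/mol away: within the allowance. This step is not among the 138 steps counted.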